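`[BH3-:8][NH3+:5].COc1cccc([C:1](C(F)F)=[O:4])c1>>[BH2:8][NH2:5].COc1cccc([C@H:1](C(F)F)[OH:4])c1`

`[BH3-:8][NH3+:5].Fc1c(F)c(F)c([C:1](C(F)F)=[O:4])c(F)c1F>>[BH2:8][NH2:5].Fc1c(F)c(F)c([C@H:1](C(F)F)[OH:4])c(F)c1F`

One class holds both reactions shown: taken from left to right as drawn, either one is a transfer of two hydrogens from an amine borane to a carbonyl group.

The 3-methoxyphenyl member and the pentafluorophenyl member share the same amine borane on the left-hand side, with a formal negative charge on B8 and a formal positive charge on N5, three hydrogens on each of these atoms, H8 among those on B8 and H5 among those on N5. The second molecule on the left-hand side, in either member, is a ketone whose carbonyl carbon C1 is double-bonded to O4 and bears a difluoromethyl group. The right-hand side of either member holds two molecules. One is the neutral boron-nitrogen molecule, in which B8 and N5 each bear two hydrogens. The other is a secondary alcohol, with the former H8 on C1 and the former H5 on O4. Two bonds form, H8-C1 and H5-O4. Two bonds break, B8-H8 and H5-N5. C1-O4 drops to a single bond.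

The one group that is changed is the aryl ring. This ring is bonded directly to C1, an atom whose bonds change, on both sides of each reaction, and B8 and N5 lie in another molecule on both sides. In the 3-methoxyphenyl member, the ring has a methoxy group meta to the ring carbon joined to C1. In the pentafluorophenyl member, a fluorine stands on each of the five remaining ring carbons.

Lower means more negative or less positive, and a lower member is named only where the two differ by more than 1.0 kcal/mol; either member's reaction energy is a difference between the separate, relaxed molecules of the two sides: right-hand side less left-hand side; in the solvent model no structure is relaxed again: reactants and products stand as optimised in the gas phase; the reaction energies compared are electronic ones, from the single level B3LYP-D3(BJ)/def2-SVP. The 3-methoxyphenyl member's reaction energy in the gas phase amounts to -22.0 kcal/mol, the pentafluorophenyl member's to -29.9 kcal/mol; the two differ by 7.9 kcal/mol, with the pentafluorophenyl member the lower. In a conductor-like polarizable continuum model of acetonitrile the reaction energy of the 3-methoxyphenyl member is -12.2 kcal/mol and that of the pentafluorophenyl member -18.6 kcal/mol; the difference comes to 6.4 kcal/mol, and the lower value belongs to the pentafluorophenyl member. The difference, the pentafluorophenyl member's reaction energy less the 3-methoxyphenyl member's, is itself a reaction energy: that of a formal exchange, the pentafluorophenyl member's reaction run forwards and the 3-methoxyphenyl member's run backwards. Between the gas phase and the conductor-like model of acetonitrile the shifts in reaction energy are +9.8 kcal/mol for the 3-methoxyphenyl member, +11.3 kcal/mol for the pentafluorophenyl member; the difference between the two changes by 1.5 kcal/mol, from -7.9 kcal/mol to -6.4 kcal/mol. For 271 pairs from 249 reactions of the class, signs aside, the median is 10.4 kcal/mol for a reaction energy's shift and 0.6 kcal/mol for a difference's change, and 1.3 kcal/mol bounds the change in eight pairs out of ten; a lower member can be named in the gas phase in 198 pairs: in the conductor-like model of acetonitrile the same member is lower in 183, the other in 1, and the call is too close in 14; this pair is part of that count. In the case of one more pair from this class, the difference in the gas phase is kept as the estimate in the conductor-like model of acetonitrile, with 1.3 kcal/mol either way covering eight cases out of ten; the ranking is kept in 183 of 198 ranked pairs; for a single reaction energy the median shift is 10.4 kcal/mol, two times the difference's 0.6 kcal/mol or more; the 1.3 kcal/mol reflects how the differences scatter, not how accurate the continuum model is. Held against that rule, this pair's difference changes by 1.5 kcal/mol, outside the rule's 1.3 kcal/mol; the pentafluorophenyl member stays the lower member, in the gas phase and in the conductor-like model of acetonitrile.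

How often such an estimate holds was counted on some computed cases of the class; for further cases it may hold less often.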